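The reactant carries a methyl-bearing carbon between an imine group and an enol unit: `[H]/N=[CH:7]\[CH:6](C)/[C:1](C)=[CH:5]\O>>[H]/N=[CH:7]\[CH:5](O)/[C:1](C)=[CH:6]\C`. Sorted by what happens to the bonds, this step stands with steps that start from one molecule, from two public data sets, recomputed at one level, in which likewise a carbon-carbon bond forms, a carbon-carbon bond breaks, a carbon-carbon single bond becomes a double bond and a carbon-carbon double bond becomes a single bond. For the class it counts which bonds change and which of them share an atom, nothing else in the molecule; no member has more than 10 non-hydrogen atoms.

The reactant is an open chain. C6 is a saturated carbon with a methyl group and one hydrogen, and it is bonded to C1 and to the imine carbon C7. C7 bears one hydrogen and is doubly bonded to a nitrogen that carries a hydrogen of its own. C1 bears the second methyl group and is doubly bonded to C5, and C5 carries a hydroxyl group and one hydrogen. The four reacting atoms are C1, C5, C6 and C7. The C6-C7 bond breaks and the C5-C7 bond forms in the same step. The C6-C1 bond rises to a double bond, and the C1-C5 bond drops to a single bond. C7 is the atom common to the bond that forms and the bond that breaks, and C1 is the atom common to the two bonds that change order. At the saddle point these reacting atoms form a ring of four atoms. In the product, an isomer of the reactant, C5 is a saturated carbon bearing the hydroxyl group, one hydrogen and the imine carbon C7, while C6 bears its methyl group and one hydrogen on the new double bond to C1.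

The two barriers told here count from the minimum at the reactant end of the path; in this class one molecule passes through the saddle point; all at B3LYP-D3(BJ)/def2-SVP in the gas phase, the geometries and harmonic frequencies too. At absolute zero the vibrations still hold energy, the zero-point energy; its change up to the saddle point corrects the electronic barrier. This step has an electronic barrier of 69.3 kcal/mol; with zero-point energy it stands at 66.6 kcal/mol: a correction of -2.7 kcal/mol. Among 812 steps of this class the correction runs from -3.5 kcal/mol to -1.4 kcal/mol in four cases of five, with -2.6 kcal/mol as its median; the step told here lies inside that range. With only the electronic barrier of a further step in hand: take off 2.6 kcal/mol, keep 1.2 kcal/mol as margin; at least four of five counted steps lay inside. 69.3 kcal/mol less 2.6 kcal/mol leaves 66.7 kcal/mol; computed: 66.6 kcal/mol; the gap, 0.1 kcal/mol, lies inside the margin.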